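`C(/S(=O)(NC[C@H]1[CH2:3][N:2]([CH2:5]C1)[C:4](=[O:6])[C:1](=O)N1CCC[C@H]1CN1CCCC1)=O)=C\c1ccc(Cl)s1`

A: A chlorothiophene ring and a string of pyrrolidine rings make up this molecule. The thiophene carries an ethene link to a sulfonyl group, and the sulfonamide nitrogen leads through a methylene to the first pyrrolidine, whose ring nitrogen is N2.

B: From N2 the chain runs through C4 and C1, a pair of joined carbonyl carbons, to the nitrogen of the second pyrrolidine. A methylene on that ring then reaches the nitrogen of the third. Show me.

A: `C(/S(=O)(NC[C@H]1[CH2:3][N:2]([CH2:5]C1)[C:4](=[O:6])[C:1](=O)N1CCC[C@H]1CN1CCCC1)=O)=C\c1ccc(Cl)s1`

B: Start and end are drawn alike. What moves?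

A: The step is a rotation about the bond from carbon to nitrogen of a tertiary amide. C4 carries O6 and C1, and N2 carries the ring carbons C3 and C5. C3 stands next to the ring carbon holding the sulfonamide arm, while C5 stands next to a plain methylene.

B: Where do the geometries come from?

A: The neural network potential OrbMol v2 supplied energies and geometries.

B: Which ring carbon faces O6 along the way?

A: At the start C3 stands on the side of O6, and at the end C5 does. At the saddle point both groups on N2 lean toward O6, one on each face of the carbonyl plane.

B: How far does each torsion run?

A: The torsion O6-C4-N2-C5 is about 180° at the start, 50° in the transition structure and about 20° at the end. At the start the torsion O6-C4-N2-C3 is about -25°, at the transition state -70°, at the end about 170°.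

B: What happens to the bond itself and to the shape at N2?

A: C4-N2 measures 1.42 Å in the transition state, against 1.35 Å at the start and 1.35 Å at the end. The angle sum at N2 reads about 335° at the saddle point, against 355° at the start and 353° at the end. C4-O6 goes from 1.22 Å at the start to 1.20 Å at the saddle point and to 1.22 Å at the end.

B: Does the far side of C4 stay put?

A: The group joined through C4-C1 turns as well. C4-C1 is 1.54 Å at the start, 1.52 Å at the saddle point and 1.53 Å at the end.

B: What does the passage cost?

A: The zero is the starting form, with gas-phase electronic energy, unless said otherwise. The path crosses an 18.1 kcal/mol barrier in electronic energy. The path started from a single initial conformer.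

B: And with thermal terms added?

A: The same crossing costs 17.0 kcal/mol as the free energy of activation at 298 K (low modes treated after Grimme).

B: Which form ends up lower?

A: The end minus the start is 0.5 kcal/mol in electronic energy, too little to call one the lower. In free energy at 298 K, end minus start is -0.8 kcal/mol.

B: What was the model trained on?

A: The potential stands in for ωB97M-V in def2-TZVPD.

B: Is there another route for this bond?

A: Only one of the two paths over the top was calculated.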